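Two bonds have to be made in `CC[C:6](C)=[N+:4]=[N-:8].N#C[C:9]#[C:1]C#N>>CC[C@@:6]1(C)[N:4]=[N:8][C:1](C#N)=[C:9]1C#N`, C6-C9 and N8-C1, and none has to be broken outright. The step drawn here, read from left to right, is a 1,3-dipolar cycloaddition of a diazo compound to an alkyne. The diazo compound `CC[C:6](C)=[N+:4]=[N-:8]` brings a chain of three reacting atoms: C6 is doubly bonded to N4, and N4 is doubly bonded to the terminal N8. N4 bears the formal positive charge and N8 the formal negative charge, and the molecule as a whole is neutral. C6 carries a methyl group and an ethyl group and no hydrogen. The alkyne `N#C[C:9]#[C:1]C#N` brings two reacting atoms, C9 and C1, joined by a triple bond. Each of them carries one cyano group, so the alkyne is the same at both ends as drawn. The carbon end of the diazo compound, C6, bonds to C9, and its nitrogen end, N8, bonds to C1. At the saddle point the reacting atoms C6, N4, N8, C1 and C9 form a ring of five atoms. In the same step C6-N4 drops to a single bond, and the triple bond C9-C1 becomes a double bond. N4 and N8 are drawn with a double bond on both sides of the arrow, and their formal charges are absent from the product. No bond within the methyl, ethyl or cyano groups is among those that change. The product `CC[C@@:6]1(C)[N:4]=[N:8][C:1](C#N)=[C:9]1C#N` contains a new five-membered ring with two ring double bonds, and each of C1 and C9 now bears a cyano group on a ring double bond. C6 is now a ring carbon with four different substituents, methyl, ethyl, N4 and C9, and it is drawn with one configuration. Barriers from the complex of the two partners, in electronic energy, in the gas phase, on geometries optimised at B3LYP-D3(BJ)/def2-SVP. Counted from the separated molecules this step's barrier at B3LYP-D3(BJ)/def2-SVP is negative, -1.8 kcal/mol: the two first bind to a complex 8.8 kcal/mol below them, and the saddle point still lies below where they started; so the barriers here count from that complex. The depth of the complex is no sharp number here: in a double-zeta basis close partners borrow each other's basis functions, and that lowers both the complex and the transition state by a few kcal/mol against the separated molecules. This step's barrier reads 7.0 kcal/mol at B3LYP-D3(BJ)/def2-SVP and 6.7 kcal/mol at B3LYP-D3(BJ)/def2-TZVP, a move by -0.3 kcal/mol. Its class, 248 steps computed alike, has a median of +0.8 kcal/mol for that change, with eight of ten from -0.1 kcal/mol to +1.7 kcal/mol: this step lies under the lower end of that span. The barrier at B3LYP-D3(BJ)/def2-SVP with the class's median added came within 0.9 kcal/mol of the barrier at B3LYP-D3(BJ)/def2-TZVP in eight of ten or more of these steps: allow for as much on a next step of the class. For this step the sum is 7.8 kcal/mol and the barrier at B3LYP-D3(BJ)/def2-TZVP 6.7 kcal/mol: 1.1 kcal/mol apart, outside the allowance; with nothing added the two barriers lie 0.3 kcal/mol apart; this step is itself among the 248 steps counted.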